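Next to the reacting atoms of `COC(=O)[C:4]1=[CH:1][C@H:6]2[C@H](C)[C@@H](C(F)(F)F)[C@@H:5]1[O:9][C:3]2=O>>COC(=O)[C:4]1=[CH:5][C@H](C(F)(F)F)[C@@H](C)[CH:6]=[CH:1]1.O=[C:3]=[O:9]` stand three substituents: the methyl ester group on C4, the trifluoromethyl group on the ring carbon bonded to C5, and the methyl group on the ring carbon bonded to C6. As drawn, from left to right, this step is a retro-Diels-Alder loss of carbon dioxide from the bicyclic adduct of a 2-pyrone and an alkene.

How are the reacting atoms joined in the bicycle `COC(=O)[C:4]1=[CH:1][C@@H:6]2[C:3](=O)[O:9][C@H:5]1[C@H](C(F)(F)F)[C@H]2C`? C5 and C6 are its bridgeheads, and each carries one hydrogen. Three bridges of two atoms link them. One is C4 and C1, joined by a double bond, with C4 on C5 and C1 on C6. One is O9 and C3, with O9 on C5 and C3, the carbonyl carbon of the cyclic ester, on C6. The third is the pair of carbons that bear the trifluoromethyl and methyl groups.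

Which bonds are lost? C5-O9 breaks and C6-C3 breaks, two bonds in all, and the bridge of O9 and C3 departs as `O=[C:3]=[O:9]`. Within that fragment, O9-C3 rises to a double bond.

What is new in the ring that remains? C1-C4 drops to a single bond, while C6-C1 rises to a double bond and C4-C5 rises to a double bond. In `COC(=O)[C:4]1=[CH:5][C@H](C(F)(F)F)[C@@H](C)[CH:6]=[CH:1]1`, a six-membered ring of carbon atoms, C5 and C6 are now alkene carbons with one hydrogen each, and the ester group stands on the new double bond at C4.

Barriers from the reactant at its lowest located minimum, in electronic energy, in the gas phase, on geometries optimised at B3LYP-D3(BJ)/def2-SVP. At B3LYP-D3(BJ)/def2-SVP this step's barrier is 33.2 kcal/mol, at ωB97M-V/def2-TZVP 39.3 kcal/mol: a move by +6.1 kcal/mol. That move has a median of +6.9 kcal/mol in its class (244 steps computed alike) and runs from +6.3 kcal/mol to +7.3 kcal/mol in eight of ten: this step lies under the lower end of that span. Take the barrier at B3LYP-D3(BJ)/def2-SVP of a next step computed alike and add the median of its class; the barrier at ωB97M-V/def2-TZVP should lie within 0.6 kcal/mol of that: of the steps counted, eight of ten or more bear that out. Left as it stands, this step's 33.2 kcal/mol at B3LYP-D3(BJ)/def2-SVP lies 6.1 kcal/mol from its barrier at ωB97M-V/def2-TZVP; adding the median gives 40.1 kcal/mol and leaves 0.8 kcal/mol: outside the allowance. The 244 steps counted include this step.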